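The question is which bonds change, and between which named atoms, in the step `CC(C)C[C@H:1]([CH3:6])[O:9][CH:7]=[O:5]>>CC(C)C[CH:1]=[CH2:6].[O:9]=[CH:7][OH:5]`, and how high its barrier is. The reactant `CC(C)C[C@H:1]([CH3:6])[O:9][CH:7]=[O:5]` is the formate ester of a secondary alcohol. C1 bears four different groups as drawn, which makes it a stereocentre: a hydrogen, an isobutyl chain, the methyl carbon C6 and the ester oxygen O9. H6 is one of the three hydrogens on C6. O9 links C1 to the formyl carbon C7, and C7 bears one hydrogen and a double bond to the carbonyl oxygen O5. The step drawn here, read from left to right, is an ester pyrolysis (syn elimination of an acid from a carboxylic or carbonic ester).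

One molecule stands on the left and two on the right. The reactant holds seven carbons: six belong to the alkene of the right-hand side, and one, C7, belongs to the acid. The reacting atoms lie along one unbranched chain in the reactant, in the sequence H6, C6, C1, O9, C7, O5, and every link of this chain changes. H6-C6 breaks and C1-O9 breaks; these are the two bonds lost. H6-O5 forms, and this new bond joins the two ends of the chain. C6-C1 rises to a double bond, which gives the terminal alkene `[CH2:6]=[CH:1]CC(C)C`: C1 now bears one hydrogen and the isobutyl chain, and C6 is a methylene end. O9-C7 rises to a double bond and C7-O5 drops to a single bond, which gives formic acid `[O:9]=[CH:7][OH:5]`: O9 is now the carbonyl oxygen, and O5 bears the former H6. The isobutyl chain and the hydrogen on C7 stand as drawn on both sides. At the saddle point the reacting atoms C1, C6, H6, O5, C7 and O9 form a ring of six atoms.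

In this class one molecule passes through the saddle point; level, geometries and harmonic frequencies: B3LYP-D3(BJ)/def2-SVP; an ideal gas, 298.15 K, 1 atm; barriers count from the reactant at its lowest located minimum. The Gibbs free energy of activation is the electronic barrier plus the changes in zero-point energy and thermal enthalpy, plus the entropy term, which is minus the temperature times the change in entropy. In electronic energy 46.6 kcal/mol, in free energy 41.7 kcal/mol: this reaction's correction comes to -4.9 kcal/mol. By itself the entropy term is -0.3 kcal/mol: on one molecule's way to the saddle point, translation and nearly all rotation stay as they were. In the 208 reactions counted for this class the median correction is -4.8 kcal/mol, four in five from -5.8 kcal/mol to -3.8 kcal/mol; here it lies inside that range. A margin of 1.0 kcal/mol around the electronic barrier less 4.8 kcal/mol took in at least four in five of these reactions: keep it for a further reaction. What the median correction gives here, 41.8 kcal/mol, misses the computed 41.7 kcal/mol by 0.1 kcal/mol: inside the margin.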